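I have this reaction in front of me: what happens to it, bond by bond, and in what sequence?

Two bonds have to be made in `COC(=O)[C:8]#[N+:3][O-:2].C/[CH:5]=[N:7]/c1ccccc1>>COC(=O)[C:8]1=[N:3][O:2][C@H:5](C)[N:7]1c1ccccc1`: C8-N7 and O2-C5. Nothing is drawn as breaking outright, and the other changes show up once we go through the atoms one at a time.

On the left, C8 carries the ester group and a triple bond joins it to N3. N3 bears a positive formal charge and holds O2, which bears a negative one. In the partner, C5 carries a methyl group and a hydrogen, a double bond joins it to N7, and N7 carries the phenyl ring.

The product on the right holds a five-membered ring. Going round it you meet C8, N3, O2, C5 and N7, and the formal charges are gone. N7-C5 drops to a single bond, and C8-N3 stands as a double bond in the ring. C8 keeps the ester group, N7 keeps the phenyl ring, and C5 keeps the methyl group and is now a stereocentre.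

The step drawn here, read from left to right, is a 1,3-dipolar cycloaddition of a nitrile oxide to an imine.

Both new bonds join the same two molecules, which leaves the matter of timing open, and the place of the transition state too. We take each of these as the path reaches it.

A word on the numbers. Energies are given in electronic energy at B3LYP-D3(BJ)/def2-SVP in the gas phase and a barrier is counted from the complex of the two partners, unless something else is named. By bond order is meant the Wiberg bond order in the IAO basis, by charge the IAO charge.

Now follow the distances C8-N7 and O2-C5 along the path. 2% of the way along the stretch of the path in which the bonds change, the electronic energy at B3LYP-D3(BJ)/def2-SVP in the gas phase lies 9.0 kcal/mol above the complex of the two partners; C8-N7 measures 2.33 Å (bond order 0.09), O2-C5 measures 2.83 Å (0.03).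

Where does the transition state lie? 20% of the stretch of the path in which the bonds change lies before the transition state. At the transition state the two forming bonds stand, on average, at 21% of their change in bond order; under 40% counts as early and over 60% as late, so it is early; the per cent of the stretch measures something else, the place on the way. The climb to this saddle point, where C8-N7 and O2-C5 are the bonds in play, comes to a 12.9 kcal/mol barrier at B3LYP-D3(BJ)/def2-SVP in the gas phase, in electronic energy, above the complex of the two partners. For that same arrangement of C8-N7 and O2-C5, the calculation also gives a 15.3 kcal/mol barrier at ωB97M-V/def2-TZVP//B3LYP-D3(BJ)/def2-SVP in the gas phase, in electronic energy, above the complex of the two partners.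

Do C8-N7 and O2-C5 change together or one after the other? Along the path C8-N7 changes before O2-C5. In numbers, C8-N7 reaches half of its change at 29% of the stretch of the path in which the bonds change, and O2-C5 reaches half of its change at 71% of that stretch. The path runs in two stages through a single transition state, with no minimum between them.

Return once more to the distances C8-N7 and O2-C5. 50% of the way along the stretch of the path in which the bonds change, the electronic energy at B3LYP-D3(BJ)/def2-SVP in the gas phase lies 4.3 kcal/mol below the complex of the two partners; C8-N7 measures 1.47 Å (bond order 0.94), O2-C5 measures 2.41 Å (0.26). The path goes on beyond the point at 50% of that stretch: the energy there is still 25.7 kcal/mol above the minimum at the product end of the path. For the step as a whole, the calculation gives a -30.0 kcal/mol reaction energy at B3LYP-D3(BJ)/def2-SVP in the gas phase, in electronic energy, between the minima at the two ends of the path.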